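I start with what is drawn. The trimethylsilyl member is `C[Si](C)(C)[N:7]=[N+:3]=[N-:5].C/[CH:6]=[CH:9]\CC#N>>C[Si](C)(C)[N:7]1[N:3]=[N:5][C@@H:6](C)[C@H:9]1CC#N`. N7 carries the trimethylsilyl group. The other member begins from the azide `N#Cc1ccc([N:7]=[N+:3]=[N-:5])cc1`, where N7 carries a 4-cyanophenyl group. The alkene `C/[CH:6]=[CH:9]\CC#N` stays the same in both members. C9 holds the cyanomethyl group and C6 holds the methyl group. Two bonds form: N7-C9 and N5-C6. N7, N3, N5, C6 and C9 end up in a ring of five atoms. The one change sits directly on N7, an atom that gains a bond.

The forecaster reasoned that the comparison would come down to what each group does on N7. It argued that conjugation with the flat aryl ring would pull the azide's accepting orbital down. A para cyano group should strengthen that pull. The forecaster thought that silicon would donate into the nitrogen and raise the azide's orbitals. It expected the three-dimensional trimethylsilyl group to press on the cyanomethyl group at C9 and cost distortion energy. The forecaster concluded that the 4-cyanophenyl member would have the lower barrier. It also guessed how wide the gap would be.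

The level is ωB97M-V/def2-TZVP//B3LYP-D3(BJ)/def2-SVP in the gas phase, the energies are given in electronic energy and a barrier is counted from the separated molecules, unless something else is named. The blind forecast that the 4-cyanophenyl member would have the lower barrier holds: the barrier in electronic energy above the separated molecules at ωB97M-V/def2-TZVP//B3LYP-D3(BJ)/def2-SVP in the gas phase for the trimethylsilyl member, 21.6 kcal/mol, is higher than that for the 4-cyanophenyl member, 18.9 kcal/mol. On the size of the gap, the blind forecast of 3.0 kcal/mol for the gap by which the 4-cyanophenyl member would lie below the other, both barriers taken in electronic energy above the separated molecules at ωB97M-V/def2-TZVP//B3LYP-D3(BJ)/def2-SVP in the gas phase, came out 0.3 kcal/mol too large, which counts as a hit. With the group on N7 swapped, the barrier in electronic energy above the separated molecules at ωB97M-V/def2-TZVP//B3LYP-D3(BJ)/def2-SVP in the gas phase of the 4-cyanophenyl member lies 2.7 kcal/mol below that of the trimethylsilyl member. I check the barriers once more, with the energies of the geometry optimisation. The barrier in electronic energy above the separated molecules at B3LYP-D3(BJ)/def2-SVP in the gas phase for the 4-cyanophenyl member, 12.1 kcal/mol, is lower than that for the trimethylsilyl member, 14.8 kcal/mol.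

Now I look inside each saddle point. The bond orders are of Wiberg's kind, in the IAO basis and the charges are IAO charges, at B3LYP-D3(BJ)/def2-SVP. The group sits on N7. The bond I ask about next is N7-C9. N7-C9 at the transition state of the 4-cyanophenyl member, 2.19 Å, is longer than that bond at the transition state of the trimethylsilyl member, 2.12 Å. Then I turn to the other forming bond, N5-C6, and to the two alkene carbons. The two members are about the same in the N5-C6 distance, the charge on C9 and the charge on C6, all at the transition state.

I commit to reading each member on its own now. N7-C9 at the transition state of the trimethylsilyl member, 2.12 Å, is longer than N5-C6, 2.05 Å. N5-C6 at the transition state of the 4-cyanophenyl member, 2.07 Å, is shorter than N7-C9, 2.19 Å. Where does each saddle point sit on its path? The transition state of the trimethylsilyl member is central, and the transition state of the 4-cyanophenyl member is early.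

I turn to the two outer nitrogens of the azide, N7 and N5. The charge on N7 at the transition state of the 4-cyanophenyl member, -0.19 e, is more positive than that at the transition state of the trimethylsilyl member, -0.44 e. At the other end of the azide, the charge on N5 at the transition state of the trimethylsilyl member, -0.20 e, is more negative than that at the transition state of the 4-cyanophenyl member, -0.14 e.

Where does the step end? The reaction energy in electronic energy between the separate, relaxed molecules of the two sides at ωB97M-V/def2-TZVP//B3LYP-D3(BJ)/def2-SVP in the gas phase for the 4-cyanophenyl member, -32.2 kcal/mol, is lower than that for the trimethylsilyl member, -26.2 kcal/mol.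

And the N7-C9 distance at the transition state, does it go with the barrier?

In this pair the lower barrier in electronic energy above the separated molecules at ωB97M-V/def2-TZVP//B3LYP-D3(BJ)/def2-SVP in the gas phase goes with the longer N7-C9 distance at the transition state.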